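`Br[c:7]1o[cH:8][cH:1][cH:3]1.C1COC([CH:4]=[O:9])O1`

What does the group on C7 of a furan do to the barrier and to the transition state when the furan adds across the carbonyl group of an aldehyde?

The ring in which the bonds change has six atoms, C7, C3, C1, C8, C4 and O9, in the bromo reaction `Br[c:7]1o[cH:8][cH:1][cH:3]1.C1COC([CH:4]=[O:9])O1>>Br[C@@:7]12O[C@@H:8]([CH:1]=[CH:3]1)[C@H:4](C1OCCO1)[O:9]2` and in the methoxy reaction `CO[c:7]1o[cH:8][cH:1][cH:3]1.C1COC([CH:4]=[O:9])O1>>CO[C@:7]12O[C@H:8]([CH:1]=[CH:3]1)[C@@H:4](C1OCCO1)[O:9]2`. Two bonds form, C8-C4 and C7-O9. C4-O9 drops to a single bond, C8-C1 and C3-C7 drop to single bonds as well, and C1-C3 rises to a double bond.

The members differ in one group, and it stands on C7, an atom that gains a bond. C8-C4 forms at the opposite end of the furan, on a carbon that carries hydrogen. How high is the barrier with each group? Where does each new bond stand at the transition state?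

Here, energies are given in electronic energy at ωB97M-V/def2-TZVP//B3LYP-D3(BJ)/def2-SVP in the gas phase and a barrier is counted from the separated molecules, unless something else is named. Each member's transition state is the exo one; the endo paths are not compared here. For the barrier, going from the methoxy member to the bromo member raises the barrier in electronic energy above the separated molecules at ωB97M-V/def2-TZVP//B3LYP-D3(BJ)/def2-SVP in the gas phase by 9.3 kcal/mol, from 11.0 kcal/mol to 20.3 kcal/mol.

Now the transition states, beginning with the bond at C7, the carbon that bears the group. In the optimised structures, C7-O9 at the transition state of the bromo member, 2.05 Å, is shorter than that bond at the transition state of the methoxy member, 2.17 Å. How far has that bond come? Here the bond orders are of Wiberg's kind, in the IAO basis, at B3LYP-D3(BJ)/def2-SVP, and the share of its change in bond order that C7-O9 has made at the transition state of the bromo member, 36%, is larger than that at the transition state of the methoxy member, 26%.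

Then the other new bond, C8-C4, at the opposite end of the ring: the two members are about the same in the C8-C4 distance and the share of its change in bond order that C8-C4 has made, all at the transition state.

Which bond is further along within each member? In the calculation, at the transition state of the bromo member, C7-O9 is less advanced than C8-C4, and at the transition state of the methoxy member, C7-O9 is less advanced than C8-C4. As for the position along the path, the transition state is central in both members.

Where does the step end? For the two products, the reaction energy in electronic energy between the separate, relaxed molecules of the two sides at ωB97M-V/def2-TZVP//B3LYP-D3(BJ)/def2-SVP in the gas phase for the methoxy member, -10.4 kcal/mol, is lower than that for the bromo member, -4.0 kcal/mol.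

And the C7-O9 distance at the transition state: does it go along with the barrier?

In this pair the lower barrier in electronic energy above the separated molecules at ωB97M-V/def2-TZVP//B3LYP-D3(BJ)/def2-SVP in the gas phase goes with the longer C7-O9 distance at the transition state.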